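Look first at what sits on the reacting atoms. In `Clc1ccc([C:3]#[N+:6][S-:4])cc1` the carbon C3 carries the chlorophenyl ring and is triple-bonded to N6, and N6 carries S4, drawn with the negative charge. In `c1csc([CH:8]=[CH2:1])n1` the alkene has two different ends: C8 carries the thiazole ring and C1 is a bare methylene end.

Put the two molecules together and there are two ways to line them up, and both end in a five-membered ring. On the substituted carbon at carbon path, C3-C8 and S4-C1 are the new bonds: `Clc1ccc([C:3]#[N+:6][S-:4])cc1.c1csc([CH:8]=[CH2:1])n1>>Clc1ccc([C:3]2=[N:6][S:4][CH2:1][C@H:8]2c2nccs2)cc1`. On the substituted carbon at sulfur path, the new bonds are C3-C1 and S4-C8: `Clc1ccc([C:3]#[N+:6][S-:4])cc1.c1csc([CH:8]=[CH2:1])n1>>Clc1ccc([C:3]2=[N:6][S:4][C@H:8](c3nccs3)[CH2:1]2)cc1`. On both paths C8-C1 drops to a single bond and C3-N6 drops to a double bond.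

From the structures alone, the forecaster reasoned that the choice would come down to the room around the new bonds and to how well the ends match. It thought that C3 was the tight end because of the aryl ring on it, and that sulfur was the open end. The forecaster expected that joining C3 to the bare C1 would keep the two rings apart. Joining C3 to C8 should bring both rings to the same edge of the transition state, and the forecaster expected that they would twist and raise the barrier. On the electronic side the forecaster reasoned that sulfur was the more nucleophilic end of a soft, electron-rich partner. It argued that the thiazole ring would pull on the vinyl group, and, mistakenly, that the acceptor orbital would sit mainly on C8, when such a pull in fact makes that orbital larger on the far carbon, C1. The forecaster expected that the substituted carbon at sulfur path would have the lower barrier, and it guessed the size of the gap.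

Energies are given in electronic energy at ωB97M-V/def2-TZVP//B3LYP-D3(BJ)/def2-SVP in the gas phase, unless something else is named, and a barrier is counted from the separated molecules. The blind forecast that the substituted carbon at sulfur path would have the lower barrier does not hold: the barrier in electronic energy above the separated molecules at ωB97M-V/def2-TZVP//B3LYP-D3(BJ)/def2-SVP in the gas phase on the substituted carbon at sulfur path, 7.4 kcal/mol, is higher than that on the substituted carbon at carbon path, 5.3 kcal/mol. On the margin, the blind forecast of 2.5 kcal/mol for the gap by which the substituted carbon at sulfur path would lie below the other, both barriers taken in electronic energy above the separated molecules at ωB97M-V/def2-TZVP//B3LYP-D3(BJ)/def2-SVP in the gas phase, came out 4.6 kcal/mol too large.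

Now the transition states themselves. Bond orders are Wiberg bond orders in the IAO basis and charges are IAO charges, at B3LYP-D3(BJ)/def2-SVP. With C3 going to C8, the saddle point has lengths of 2.30 Å for C3-C8 and 2.56 Å for S4-C1 at the transition state of the substituted carbon at carbon path. The other pairing, C3 with C1, comes with lengths of 2.23 Å for C3-C1 and 2.87 Å for S4-C8 at the transition state of the substituted carbon at sulfur path. The transition state is early in both paths.

Set the two barriers side by side and the barrier in electronic energy above the separated molecules at ωB97M-V/def2-TZVP//B3LYP-D3(BJ)/def2-SVP in the gas phase of the substituted carbon at carbon path lies 2.1 kcal/mol below that of the substituted carbon at sulfur path. The substituted carbon at carbon path is favoured over the substituted carbon at sulfur path, of the paths computed.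

What differs at the two saddle points? Start with the carbon that bears the aryl ring: the charge on C3 at the transition state of the substituted carbon at sulfur path, 0.10 e, and that at the transition state of the substituted carbon at carbon path, 0.12 e, are about the same. Sulfur comes next, and the charge on S4 at the transition state of the substituted carbon at sulfur path, 0.05 e, is more negative than that at the transition state of the substituted carbon at carbon path, 0.08 e. At the alkene carbons, the pairing of C3 with C8 shows -0.18 e on C8 at the transition state of the substituted carbon at carbon path and -0.28 e on C1. The pairing of C3 with C1 shows -0.31 e on C1 at the transition state of the substituted carbon at sulfur path and -0.13 e on C8.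

Now the products. The reaction energy in electronic energy between the separate, relaxed molecules of the two sides at ωB97M-V/def2-TZVP//B3LYP-D3(BJ)/def2-SVP in the gas phase on the substituted carbon at sulfur path, -51.1 kcal/mol, and that on the substituted carbon at carbon path, -51.6 kcal/mol, are about the same. One last look at the two barriers: the barrier in electronic energy above the separated molecules at B3LYP-D3(BJ)/def2-SVP in the gas phase on the substituted carbon at sulfur path, 2.1 kcal/mol, is higher than that on the substituted carbon at carbon path, 0.8 kcal/mol.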